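`CCC(=O)[N-:4][N+:1](C)=[CH2:9].C[CH:5]=[CH2:2]`

The forecaster reasoned from the two ends of the dipole, C9 and N4, on seeing `CCC(=O)[N-:4][N+:1](C)=[CH2:9].C[CH:5]=[CH2:2]>>CCC(=O)[N:4]1[N:1](C)[CH2:9][CH2:2][C@H:5]1C`. As drawn, from left to right, this step is a 1,3-dipolar cycloaddition of an azomethine imine to an alkene. To keep the two molecules apart by name, partner A is `[CH2:9]=[N+:1](C)[N-:4]C(=O)CC`, which bears N1, N4 and C9, and partner B is `[CH2:2]=[CH:5]C`, which bears C2 and C5. The drawing itself settles several things. Two bonds form, C9-C2 and N4-C5. C9-N1 drops to a single bond, and C2-C5 drops to a single bond. N4 bears the acyl group, N1 bears a methyl group, and C5 bears the methyl group of the alkene. The drawn product holds a five-membered ring.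

The forecaster reasoned that the positive nitrogen N1 would pull density from C9 and make that carbon the electrophilic end. It reasoned that the acyl carbonyl would take up the negative charge of N4 and soften that nitrogen as a nucleophile. The methyl group should push density toward C2, and C2 should pair with C9. The forecaster expected C9-C2 to be the tighter contact at the transition state and N4-C5 to trail it. It argued that electronic mismatch would hold N4-C5 back and that the methyl group on C5 would hamper that approach. The forecaster reasoned that joining two molecules would add an entropic penalty to the electronic barrier. The forecaster concluded that both bonds would still be long and that the transition state would be early.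

What has to be known first is where the reacting atoms stand at the saddle point. The optimised structure has a C9-C2 distance of 2.20 Å at the transition state. The forecast of 2.20 Å for C9-C2 turned out exactly right, which counts as a hit. The second contact needs its own answer, and the calculation finds an N4-C5 distance of 2.35 Å. The forecast of 2.45 Å for N4-C5 turned out 0.10 Å too long, which counts as a hit.

A distance means little until there is a reference for it. The finished bonds supply one, with a C9-C2 distance of 1.54 Å at the product end of the path and an N4-C5 distance of 1.48 Å.

How much bonding stands behind the contacts at the saddle point? A measure has to be fixed for that question: charges are IAO charges and bond orders are Wiberg bond orders in the IAO basis, at B3LYP-D3(BJ)/def2-SVP. The new bonds carry a C9-C2 bond order of 0.36 at the transition state and an N4-C5 bond order of 0.25. The two double bonds as drawn, C9-N1 and C2-C5, show a C9-N1 bond order of 1.41 and a C2-C5 bond order of 1.57.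

How far along the way is that? C9-C2 stands at 36% of its change in bond order, and N4-C5 stands at 26% of its change in bond order. On average the two forming bonds stand at 31% of their change in bond order. The blind forecast that the transition state would be early holds: this is an early transition state.

Does anything stop on the way between the reactants and the ring? The path runs in one stage.

Which pairing of frontier orbitals has the narrower gap? The gap from the HOMO of partner B to the LUMO of partner A at B3LYP-D3(BJ)/def2-SVP, 5.3 eV, is smaller than the gap from the HOMO of partner A to the LUMO of partner B at B3LYP-D3(BJ)/def2-SVP, 6.5 eV. Which way has charge moved by the saddle point? Partner B has given up 0.03 e of charge at the transition state, and partner A has taken up 0.03 e of charge at the transition state.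

That leaves the energy, and its terms have to be fixed before any figure means anything. What follows is free energy (low modes after Grimme, 1 M) at PBE0-D3(BJ)/def2-TZVP on geometries from B3LYP-D3(BJ)/def2-SVP in the gas phase, with each barrier counted from the separated molecules, wherever nothing else is named. This step's numbers are for its endo transition state, which lies above the exo one. Overall, the two sides of the equation stand apart by a -32.5 kcal/mol reaction energy at PBE0-D3(BJ)/def2-TZVP//B3LYP-D3(BJ)/def2-SVP in the gas phase, in free energy (low modes after Grimme, 1 M), between the separate, relaxed molecules of the two sides.

What does it cost to reach the saddle point? Each partner has to be deformed, and the electronic distortion energy of partner A at B3LYP-D3(BJ)/def2-SVP in the gas phase, 14.2 kcal/mol, is larger than that of partner B, 7.1 kcal/mol. Set against this cost is an electronic interaction energy of -14.3 kcal/mol between the two distorted partners at the transition state at B3LYP-D3(BJ)/def2-SVP in the gas phase. The 14.2 kcal/mol of electronic energy to distort partner A, the 7.1 kcal/mol of electronic energy to distort partner B and the electronic interaction energy of -14.3 kcal/mol between them add up to the barrier of 7.0 kcal/mol in electronic energy above the separated molecules at B3LYP-D3(BJ)/def2-SVP in the gas phase.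

One question is still open, the climb in free energy. The calculation gives a 21.9 kcal/mol barrier at PBE0-D3(BJ)/def2-TZVP//B3LYP-D3(BJ)/def2-SVP in the gas phase, in free energy (low modes after Grimme, 1 M), above the separated molecules. The blind forecast of 26.0 kcal/mol for the barrier in free energy (low modes after Grimme, 1 M) above the separated molecules at PBE0-D3(BJ)/def2-TZVP//B3LYP-D3(BJ)/def2-SVP in the gas phase turned out 4.1 kcal/mol too high.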